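`c1cc(C2CC2)c[n:5]c1.C[C:9]1(C(F)(F)F)[O:8][O:2]1`

The ring nitrogen N5 of the pyridine `c1cc(C2CC2)c[n:5]c1` carries no substituent and has a hydrogen-bearing ring carbon on either side; a cyclopropyl group is attached one ring atom away from N5. In the dioxirane `C[C:9]1(C(F)(F)F)[O:8][O:2]1`, O8 and O2 are bonded to each other and each is bonded to C9, which carries a methyl group and a trifluoromethyl group. The product side holds `c1cc(C2CC2)c[n+:5]([O-:8])c1` and `C[C:9](C(F)(F)F)=[O:2]`. The step drawn here, read from left to right, is an oxidation of a pyridine at nitrogen to its N-oxide by a dioxirane. The dioxirane is a three-membered ring of one carbon and two oxygen atoms. O8 passes from that ring to N5: N5-O8 is the new bond, while O8-O2 and O8-C9 are gone. In the N-oxide, N5 is bonded to three atoms, O8 and its two ring neighbours, and it carries a formal positive charge, while O8 carries a formal negative charge and has N5 as its one bonding partner. These two formal charges cancel, and the N-oxide is neutral overall, as are the other three molecules of the step. O2, bonded to both O8 and C9 in the ring, is left with C9 as its one partner, and O2-C9 rises to a double bond. C9 has two oxygen and two carbon neighbours in the dioxirane; in the ketone its neighbours are O2, the methyl carbon and the trifluoromethyl carbon, which holds three fluorine atoms. The pyridine takes up O8 as its one new atom, and O2 ends in the ketone. The energies are electronic, in the gas phase; the geometries come from B3LYP-D3(BJ)/def2-SVP and stay the same at both levels; reaction energies are differences between the separate, relaxed molecules of the two sides. At B3LYP/def2-SVP this step's reaction energy is -34.2 kcal/mol; at B3LYP-D3(BJ)/def2-SVP it is -34.5 kcal/mol; that is a shift of -0.3 kcal/mol. In this class, with 36 steps counted, the median shift is -0.7 kcal/mol and eight of ten fall between -1.3 kcal/mol and -0.3 kcal/mol; this step is among those counted and lies at the upper end of that span. Given a further step of the class, the class's rule gives that step's reaction energy at B3LYP-D3(BJ)/def2-SVP as the one at B3LYP/def2-SVP less 0.7 kcal/mol; 0.6 kcal/mol is the margin, that span's farthest reach from its median; that margin is on the change of level alone; in this class the margin exceeds half of the median shift (0.6 kcal/mol against 0.7 kcal/mol): eight of ten counted steps shift the same way, by anything from -1.3 kcal/mol to -0.3 kcal/mol, so the rule gives the direction rather than the size. Applied to this step, the rule turns -34.2 kcal/mol into -34.9 kcal/mol (less 0.7 kcal/mol), against -34.5 kcal/mol at B3LYP-D3(BJ)/def2-SVP; the two values lie 0.4 kcal/mol apart, inside the margin; taken over unchanged, the value at B3LYP/def2-SVP would lie 0.3 kcal/mol from the one at B3LYP-D3(BJ)/def2-SVP: closer than the rule's estimate.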